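Look at the reacting atoms as they are drawn in `[CH:6]#[CH:5].CCO[BH:1]OCC>>CCO[B:1](OCC)[CH:6]=[CH2:5]`, and ask what each one carries. The step drawn here, read from left to right, is a hydroboration of an alkyne by a free monomeric borane, boron and hydrogen adding to one side over four centres. What is the alkyne here? It is `[CH:6]#[CH:5]`: C6 and C5 are joined by a triple bond, and each of them bears one hydrogen. And the borane? It is `CCO[BH:1]OCC`: B1 carries two ethoxy groups, bound through their oxygens, and one hydrogen, H1. Which bonds change? The C6-B1 bond forms, the C5-H1 bond forms and the B1-H1 bond breaks, while the C6-C5 triple bond becomes a double bond. What do the carbons bear in `[CH2:5]=[CH:6][B:1](OCC)OCC`? You find boron, with its two ethoxy groups, and one hydrogen on C6, and two hydrogens on C5, H1 among them. The two barriers told here count from the separated molecules; in this class two molecules meet at the saddle point; all at B3LYP-D3(BJ)/def2-SVP in the gas phase, the geometries and harmonic frequencies too. Vibrations keep half a quantum each even at absolute zero: the zero-point energy; its change on the way to the saddle point goes into the barrier. In electronic energy the barrier is 33.2 kcal/mol, with zero-point energy 33.4 kcal/mol: this step's correction comes to +0.2 kcal/mol. In the 76 steps counted for this class the median correction is +1.8 kcal/mol, four in five from +0.1 kcal/mol to +2.2 kcal/mol; this step's correction lies inside that range. The rule to carry over: electronic barrier plus 1.8 kcal/mol gives the barrier with zero-point energy, within 1.7 kcal/mol for at least four in five counted steps. Here: 33.2 kcal/mol plus 1.8 kcal/mol makes 35.0 kcal/mol, against 33.4 kcal/mol computed: 1.6 kcal/mol apart, inside the margin.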